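`COC/[C:6](C)=[S+:8]/[O-:5].COC(=O)[CH:2]=[CH2:9]>>COC[C@@:6]1(C)[S:8][O:5][C@H:2](C(=O)OC)[CH2:9]1`

`C/[C:6](CC#N)=[S+:8]\[O-:5].COC(=O)[CH:2]=[CH2:9]>>COC(=O)[C@H:2]1[O:5][S:8][C@:6](C)(CC#N)[CH2:9]1`

The two reactions drawn here belong to one class: read from left to right, each is a 1,3-dipolar cycloaddition of a sulfine (a thiocarbonyl oxide) to an alkene.

The two structures differ at one position: the group on C6, which is methoxymethyl in the methoxymethyl member and cyanomethyl in the cyanomethyl member. Each of these groups is joined to C6 through a methylene carbon; that carbon carries a methoxy oxygen in the one case and a cyano group in the other. In both members C6 also bears a methyl group and is doubly bonded to S8, and S8 carries O5, with a formal positive charge on S8 and a formal negative charge on O5. The partner in both members is methyl acrylate, whose alkene carbons are C9, a terminal methylene, and C2, which bears the methyl ester group. Two bonds form, C6-C9 and O5-C2. C6-S8 drops to a single bond, and C9-C2 drops to a single bond. The varied group sits directly on C6, an atom that gains a bond, and none of its own bonds changes. Each product is a neutral five-membered ring, running C6, S8, O5, C2, C9, with the varied group and the methyl group on C6 and the ester group on C2.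

Every barrier below is computed at B3LYP-D3(BJ)/def2-SVP in the gas phase; one set of geometries, from B3LYP-D3(BJ)/def2-SVP, serves both kinds of energy, and the harmonic frequencies come from there too; gaps of 1.0 kcal/mol or less are left uncalled; either member's barrier starts from the separated molecules; 298.15 K and 1 atm, ideal gas, are the conditions of the free energies; from two separated molecules a barrier in free energy also counts the free motion that is lost when the two move as one at the saddle point, which the electronic energy leaves out. The members are compared by their exo transition states, and the endo ones are left out.

In electronic energy one finds a barrier of 9.0 kcal/mol for the methoxymethyl member and of 10.1 kcal/mol for the cyanomethyl member; the methoxymethyl member's is the lower by 1.1 kcal/mol.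

For the methoxymethyl member the barrier in free energy is 24.5 kcal/mol, for the cyanomethyl member it is 25.1 kcal/mol; with 0.6 kcal/mol between the two, the barriers are too close to call.

From electronic energy to free energy the methoxymethyl member's barrier moves by +15.5 kcal/mol and the cyanomethyl member's by +15.0 kcal/mol; the gap, the cyanomethyl member's barrier less the methoxymethyl member's, goes from +1.1 kcal/mol to +0.6 kcal/mol: a move of 0.5 kcal/mol.

Among 436 counted pairs that 356 reactions of the class form, 14.8 kcal/mol is the median size of a barrier's move and 0.4 kcal/mol that of a gap's; eight of ten gaps move by 0.8 kcal/mol or less; of the 297 pairs whose gap is called in electronic energy, the order in free energy is the same in 245, the reverse in none and too close to call in 52; this pair is among those counted.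

When a further pair of the class is taken up, the gap in free energy is usually found within 0.8 kcal/mol of the gap in electronic energy; against a gap's 0.4 kcal/mol, a barrier's own median move is 14.8 kcal/mol: twice as much or more; these numbers leave aside how near the harmonic treatment comes to the truth.

Worked on this pair: a move of 0.5 kcal/mol, within the allowance of 0.8 kcal/mol; the methoxymethyl member has the lower barrier in electronic energy; in free energy the two are too close to call.

How often such an estimate holds was counted on some computed cases of the class; for further cases it may hold less often.

The def2-SVP basis is too small for the bonds of oxidised sulfur. Outside that comparison, on the same geometries, the more reliable ωB97M-V/def2-TZVP gives electronic barriers of 21.1 kcal/mol for the methoxymethyl member and 21.3 kcal/mol for the cyanomethyl member.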